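`O=[C:5]=[CH:4]Br.FC(F)[CH:7]=[O:3]>>O=[C:5]1[C@H:4](Br)[C@@H:7](C(F)F)[O:3]1`

`O=[C:5]=[CH:4]F.FC(F)[CH:7]=[O:3]>>O=[C:5]1[C@H:4](F)[C@@H:7](C(F)F)[O:3]1`

As drawn, from left to right, either reaction is a [2+2] cycloaddition of a ketene with a carbonyl compound to a beta-lactone.

One atom separates the two structures: the bromo member carries bromine on C4 of the ketene, and the fluoro member carries fluorine in that position. The ketene is a two-carbon unit: C4 bears the halogen and one hydrogen and is double-bonded to C5, and C5 is also double-bonded to an oxygen that stays outside the new ring. The partner in both reactions is an aldehyde, with C7 double-bonded to O3 and bearing a difluoromethyl group. Two bonds form, C4-C7 and C5-O3. C4-C5 and C7-O3 each drop to a single bond, and every atom of both molecules ends up in the product. The halogen therefore sits directly on a reacting atom, one that gains a bond. Each product is a four-membered ring of C4, C5, O3 and C7, with a carbonyl group at C5, the halogen on C4 and the difluoromethyl group on C7.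

The level and the medium stay the same throughout: B3LYP-D3(BJ)/def2-SVP, in the gas phase; both kinds of energy are computed on one set of geometries, optimised at B3LYP-D3(BJ)/def2-SVP, with the harmonic frequencies from there; at 1.0 kcal/mol or less a gap counts as too close to call; the zero of both barriers is the separated molecules; the zero-point-corrected energy is the electronic energy plus the zero-point energy of the harmonic vibrations.

For the bromo member the barrier in electronic energy is 13.2 kcal/mol, for the fluoro member it is 7.1 kcal/mol, a gap of 6.1 kcal/mol with the fluoro member as the lower.

The bromo member's barrier stands at 14.7 kcal/mol and the fluoro member's at 8.9 kcal/mol in the zero-point-corrected energy; between the two lies a gap of 5.8 kcal/mol, the fluoro member being the lower.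

The bromo member's barrier moves by +1.5 kcal/mol from electronic energy to the zero-point-corrected energy, the fluoro member's by +1.8 kcal/mol; the gap, the fluoro member's barrier less the bromo member's, goes from -6.1 kcal/mol to -5.8 kcal/mol: a move of 0.3 kcal/mol.

Among 461 counted pairs that 357 reactions of the class form, a single barrier moves by a median of 1.6 kcal/mol, the gap of a pair by a median of 0.1 kcal/mol, signs left aside; eight of ten gaps stay within 0.3 kcal/mol; of the 338 pairs whose gap is called in electronic energy, the order in the zero-point-corrected energy is the same in 333, the reverse in none and too close to call in 5; this pair is one of those counted.

For a further pair of this class, take the gap in electronic energy as the estimate of the gap in the zero-point-corrected energy, usually to within 0.3 kcal/mol; a single barrier is another matter: its median move, 1.6 kcal/mol, is at least twice the gap's, 0.1 kcal/mol; the 0.3 kcal/mol comes from the spread of the gaps' moves and says nothing of the error of the harmonic treatment.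

The gap of this pair moves by 0.3 kcal/mol, which lies within the 0.3 kcal/mol that covers eight cases of ten; and the order stands: the lower barrier is the fluoro member's in electronic energy and in the zero-point-corrected energy.

How often such an estimate holds was counted on some computed cases of the class; for further cases it may hold less often.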